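A: The problem as it is set. Given the step `C/[C:3](C[O:7][CH:8]=O)=[N:5]/N>>C[C@@:3]1([N:5](N)[CH:8]=O)C[O:7]1`, how high is the barrier, and where does the saddle point stand between reactant and product? The convention for the answer: unless something else is named, an energy here is an electronic energy at B3LYP-D3/TZVP in the gas phase, and a barrier is counted from the reactant as the data set optimised it on its own. The energies are the RGD1 data set's own, at B3LYP-D3/TZVP; the set assigned the saddle point to this reaction with a trained classifier and reports no path followed from it at a DFT level; bond orders and charges are ours, at B3LYP-D3(BJ)/def2-SVP on the data set's geometries.

B: Begin with the drawn structures. What is bonded to what in the reactant?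

A: C3 is double-bonded to N5, and N5 carries an amino group. C3 also holds a methyl group and a methylene group. That methylene is bonded to O7, and O7 is bonded to the formyl carbon C8.

B: And in the product?

A: The formyl group stands on N5. O7 is bonded to C3, so O7, C3 and the methylene carbon make a three-membered ring. Reading the two drawings side by side, C8-N5 forms, C3-O7 forms and C8-O7 breaks. The double bond C3-N5 drops to a single bond.

B: Which atoms make up the reacting ring at the saddle point?

A: C3, N5, C8 and O7, a ring of four atoms.

B: What would one expect for the height from the structures alone?

A: The forecaster reasoned that a four-centred acyl exchange joined to the closing of a small ring should be costly. It thought that the nitrogen lone pair, the carbonyl group and the new carbon-oxygen bond could not all align. The forecaster judged that the amino and methyl groups would give little help.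

B: And the calculated height?

A: The calculation gives a 71.1 kcal/mol barrier in electronic energy at B3LYP-D3/TZVP in the gas phase (above the reactant as the data set optimised it on its own). On the height: the blind forecast of 45.0 kcal/mol for the barrier in electronic energy at B3LYP-D3/TZVP in the gas phase (above the reactant as the data set optimised it on its own) came out 26.1 kcal/mol too low.

B: What of the two sides against each other?

A: The calculation gives a reaction energy of 20.4 kcal/mol in electronic energy at B3LYP-D3/TZVP in the gas phase (between the molecules of the two sides, each as the data set optimised it on its own). For the back reaction it gives a reverse barrier of 50.7 kcal/mol in electronic energy at B3LYP-D3/TZVP in the gas phase (above the product as the data set optimised it on its own).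

B: Now the geometry. What did the forecaster say about the two bonds to O7?

A: The forecaster expected the acyl transfer to be the most advanced motion, so the breaking bond should be stretched yet still partly intact. It reasoned that the ring-closing bond would remain long because the imine carbon should rehybridise slowly.

B: How long are they in the calculated saddle point?

A: The saddle point shows 1.81 Å for C8-N5 and 1.93 Å for C3-O7 and 1.80 Å for C8-O7 at the transition state. On the ring-closing bond: the forecast of 2.05 Å for C3-O7 came out 0.12 Å too long, which counts as a hit. On the breaking bond: the forecast of 1.85 Å for C8-O7 came out 0.05 Å too long, which counts as a hit.

B: Lengths are one measure. How are bond orders defined here?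

A: A word on the scheme: the bond orders are of Wiberg's kind, in the IAO basis and the charges are IAO charges, at B3LYP-D3(BJ)/def2-SVP on the data set's geometries. The calculation gives a C8-N5 bond order of 0.52 at the transition state, a C3-O7 bond order of 0.34 and a C8-O7 bond order of 0.48. The former double bond shows a C3-N5 bond order of 1.29.

B: How far has each bond to O7 come?

A: In shares of the change, C8-O7 has made 58% of its change in bond order, and C3-O7 has made 36% of its change in bond order. Comparing the two, at the transition state, C3-O7 is less advanced than C8-O7.

B: And C8-N5, and the average?

A: Here C8-N5 has made 45% of its change in bond order at the transition state. Over all three, the three forming and breaking bonds have made 46% of their change in bond order on average.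

B: How is charge spread over the four ring atoms?

A: The calculation gives a charge of 0.35 e on C8 and a charge of -0.47 e on O7. On the other pair it gives a charge of 0.31 e on C3 and a charge of -0.26 e on N5.

B: Then the position of the saddle point?

A: By the calculation, the saddle point is central.

In short: a barrier of 71.1 kcal/mol in electronic energy at B3LYP-D3/TZVP in the gas phase (above the reactant as the data set optimised it on its own); a central transition state.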